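Which bonds change, and between which labelled atoms, in the step `CC[C@@H:5](CC(C)C)[C:8](=O)[CH:4]=[N+:9]=[N-:7]>>CC[C@@H:5](CC(C)C)[CH:4]=[C:8]=O.[N:9]#[N:7]`? The reactant carries a carbonyl group at C8, and C8 is bonded to both C5 and the diazo carbon C4. C4 bears one hydrogen and the nitrogen pair N9 and N7, with a formal positive charge on N9 and a formal negative charge on N7. C5 is a stereocentre that bears one hydrogen, an ethyl group and an isobutyl group. As drawn, from left to right, this step is a Wolff rearrangement. Of the bonds at the reacting carbons, C5-C8 breaks and C4-N9 breaks, while the new bond C5-C4 forms. C5 passes from C8 to C4 with its three substituents. C8-C4 rises to a double bond, giving the ketene `CC[C@H:5]([CH:4]=[C:8]=O)CC(C)C`, in which C4 carries C5 and one hydrogen and C8 carries the oxygen. N9 and N7 leave as the separate molecule `[N:9]#[N:7]`, in which N9-N7 rises to a triple bond. Neither product carries a formal charge.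

Every structure stays as optimised in the gas phase; a solvent model changes the energy alone; a barrier is counted from the reactant at its lowest located minimum; the barriers told here are electronic energies, all at B3LYP-D3(BJ)/def2-SVP. This step's barrier stands at 41.5 kcal/mol in a conductor-like polarizable continuum model of acetonitrile and at 41.7 kcal/mol in the SMD (solvation model based on density) continuum model of acetonitrile; that makes a shift of +0.2 kcal/mol. With 110 steps of this class counted, the median shift of the barrier is +0.6 kcal/mol; eight of ten lie between +0.3 kcal/mol and +0.8 kcal/mol; this step belongs to those counted and lies below that span. As for a further step of this class, add 0.6 kcal/mol to its barrier in the conductor-like model of acetonitrile to estimate the one in the SMD model of acetonitrile; that estimate has a margin of 0.3 kcal/mol (so far does the span reach from its median); the margin is as wide as the shift scatters in the class and says nothing of a model's accuracy. For the step at hand, 41.5 kcal/mol plus 0.6 kcal/mol gives 42.1 kcal/mol; computed in the SMD model of acetonitrile, the barrier is 41.7 kcal/mol, a distance of 0.4 kcal/mol, outside the margin; with nothing added the gap would be 0.2 kcal/mol: on this step the rule does worse than leaving the barrier as it is. On the same geometries the more reliable ωB97M-V/def2-TZVP puts this step's gas-phase barrier 8.1 kcal/mol lower than B3LYP-D3(BJ)/def2-SVP does.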